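Which bonds have to be made and broken when formic acid meets guanidine, and what does the calculation say about the barrier of that step?

Read from `[O:8]=[CH:3][OH:9].N=[C:7](N)[NH2:6]>>[H]/N=[C:7](/N)[O:8][CH:3]([OH:9])[NH2:6]`, two bonds have to be made, N6-C3 and C7-O8, and one has to be broken, C7-N6. Steps of two public data sets, computed anew, with the same pattern of forming, breaking and order-changing bonds between the same elements make up its class.

Start with formic acid. Its one carbon, C3, bears a hydrogen, the doubly bonded oxygen O8 and the hydroxyl oxygen O9. Guanidine has one carbon too: C7 is bonded to three nitrogens, namely the amino nitrogen N6, a second amino nitrogen that carries no label, and an imine nitrogen with one hydrogen. Neither molecule has a further carbon or a ring as drawn.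

Now the changes. C7-N6 breaks and N6-C3 forms, with N6 keeping its two hydrogens. C7-O8 forms in the same step, and C3-O8 drops to a single bond. No hydrogen changes its atom as drawn: the hydrogen on C3, the hydroxyl hydrogen on O9 and the imine hydrogen all stay where they stand. At the saddle point four of the five labelled atoms, N6, C3, O8 and C7, form a ring, and O9 is the labelled atom outside it.

In the product, O8 links C3 to C7. C3 now bears four single bonds, to N6, O8, O9 and its hydrogen, and C7 bears O8, the imine nitrogen and the unlabelled amino nitrogen.

Geometries from B3LYP-D3(BJ)/def2-SVP; on them electronic energies in the gas phase, barriers from the separated molecules. Between B3LYP/def2-SVP and B3LYP-D3(BJ)/def2-SVP this step's barrier moves by -4.6 kcal/mol: from 52.2 kcal/mol to 47.6 kcal/mol. The class's own record, 121 steps computed alike: a median move of -5.4 kcal/mol, eight of ten from -7.3 kcal/mol to -4.1 kcal/mol: this step lies inside that span. A next step of this class computed alike: its barrier at B3LYP/def2-SVP plus the class's median, give or take 1.9 kcal/mol, is what to expect at B3LYP-D3(BJ)/def2-SVP: it held in eight of ten or more of these steps. For this step too the sum came within the allowance: 46.8 kcal/mol, 0.8 kcal/mol from its barrier at B3LYP-D3(BJ)/def2-SVP; without the median added the miss is 4.6 kcal/mol; this step is one of the 121 steps counted.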